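`C[SiH:4](C)[CH2:6]/[CH:8]=[CH:1]/c1cccc([N+](=O)[O-])c1>>C[SiH:4](C)[C@H:1](c1cccc([N+](=O)[O-])c1)[CH:8]=[CH2:6]`

`C[SiH:4](C)[CH2:6]/[CH:8]=[CH:1]/c1ccc([N+](=O)[O-])cc1>>C[SiH:4](C)[C@@H:1](c1ccc([N+](=O)[O-])cc1)[CH:8]=[CH2:6]`

As drawn, from left to right, either reaction is a 1,3-silyl shift of an allylsilane.

One change between the two structures: the nitro group stands at the meta position of the aryl ring in the 3-nitrophenyl member and at the para position in the 4-nitrophenyl member. Everything else is drawn alike, apart from the arbitrary handedness at C1 in the products, and these notes cover both at once.

The reactant is a dimethylsilane. Its silicon, Si4, carries two methyl groups and one hydrogen and is bonded to the methylene carbon C6. C6 is joined to C8, and C8 is double-bonded to C1, drawn trans, with the aryl ring on C1. That gives a three-carbon chain, C6, C8, C1, with silicon at one end and the ring at the other.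

Bond changes: the Si4-C1 bond forms and the Si4-C6 bond breaks. C6-C8 rises to a double bond and C8-C1 drops to a single bond.

C1 is the atom that takes on the new bond to silicon, and it holds the ring through the ring's attachment carbon. The nitro group sits on neither a reacting atom nor a neighbour of one: it is out on the ring, two ring bonds from the attachment carbon in the 3-nitrophenyl member and three in the 4-nitrophenyl member.

Each product has silicon on C1, which also holds one hydrogen and the aryl ring and is a stereocentre. C8 and C6 make up a terminal vinyl group on C1.

The level and the medium stay the same throughout: B3LYP-D3(BJ)/def2-SVP, in the gas phase; no lower barrier is named where the two lie within 1.0 kcal/mol; each structure is optimised at B3LYP-D3(BJ)/def2-SVP, and the harmonic frequencies are computed on it at the same level; the two barriers have one kind of zero: the reactant at its lowest located minimum; zero-point-corrected means that the zero-point energy of the harmonic vibrations is added to the electronic energy.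

The barriers in electronic energy are 46.9 kcal/mol for the 3-nitrophenyl member and 45.6 kcal/mol for the 4-nitrophenyl member, a gap of 1.3 kcal/mol with the 4-nitrophenyl member as the lower.

The 3-nitrophenyl member comes to a barrier of 45.9 kcal/mol in the zero-point-corrected energy, the 4-nitrophenyl member to one of 44.7 kcal/mol; between the two lies a gap of 1.2 kcal/mol, the 4-nitrophenyl member being the lower.

The 3-nitrophenyl member's barrier moves by -1.0 kcal/mol from electronic energy to the zero-point-corrected energy, the 4-nitrophenyl member's by -0.9 kcal/mol; the 4-nitrophenyl member's barrier less the 3-nitrophenyl member's makes a gap of -1.3 kcal/mol before the change and of -1.2 kcal/mol after, a move of 0.1 kcal/mol.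

Among 245 counted pairs that 186 reactions of the class form, a single barrier moves by a median of 1.0 kcal/mol, the gap of a pair by a median of 0.1 kcal/mol, signs left aside; eight of ten gaps keep within 0.2 kcal/mol; the order that is called in electronic energy, in 158 pairs, stands in the zero-point-corrected energy in 152, is turned round in none and is too close to call in 6; this pair is one of those counted.

Turning to a further pair of the class, take the gap in electronic energy as the estimate of the gap in the zero-point-corrected energy, usually to within 0.2 kcal/mol; a barrier by itself moves by 1.0 kcal/mol in the median, at least twice as far as a gap (0.1 kcal/mol); what is counted is how the change of the kind of energy carries through a pair, not the error of the harmonic treatment.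

This pair's own move of the gap, 0.1 kcal/mol, lies within the 0.2 kcal/mol of eight in ten; the 4-nitrophenyl member has the lower barrier in electronic energy and in the zero-point-corrected energy alike: the order holds.

How often such an estimate holds was counted on some computed cases of the class; for further cases it may hold less often.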